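I start from the drawing: `CCOc1cnc[c:5]([N:9]=[N+:4]=[N-:8])[n:7]1>>CCOc1cnc[c:5]2[n:9][n:4][n:8][n:7]12`. The forecaster thought of N7 straight away. It pictured the ring nitrogen reaching for the end of the azide.

I read the structures before going on. The azide sits on C5. Its chain runs from N9 through N4 to the terminal N8. N7 is the ring neighbour of C5. The ethoxy group sits on the other ring carbon bonded to N7. The ring holds two nitrogens. One new bond is drawn, N7-N8, and no bond is drawn as breaking. The product carries a new five-membered ring, fused to the six-membered one.

As drawn, from left to right, this step is an azide-tetrazole ring closure.

Now the forecast, step by step. The forecaster pictured the lone pair on N7 adding to N8 while the azide chain bends. It reasoned that the cost of that bending and the nucleophilicity of N7 should set the barrier. The forecaster expected the ethoxy oxygen to donate into the ring and make N7 a better nucleophile. It also expected the second ring nitrogen to withdraw density, so the barrier should not drop far. The forecaster weighed these two effects and fixed on one figure for the barrier.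

Next came the new bond. The forecaster expected N7-N8 to be still long at the transition state, since the azide must bend appreciably before the lone pairs overlap well. The forecaster concluded that the geometry would be roughly midway between the linear azide and the closed ring. It concluded that the transition state would be central.

I turn to the calculation and fix my terms: the level is ωB97M-V/def2-TZVP//B3LYP-D3(BJ)/def2-SVP in the gas phase, the energies are given in electronic energy and a barrier is counted from the reactant at its lowest located minimum, unless something else is named. The climb comes out as a 23.4 kcal/mol barrier above the reactant at its lowest located minimum, in electronic energy at ωB97M-V/def2-TZVP//B3LYP-D3(BJ)/def2-SVP in the gas phase. The blind forecast of 23.0 kcal/mol for the barrier in electronic energy above the reactant at its lowest located minimum at ωB97M-V/def2-TZVP//B3LYP-D3(BJ)/def2-SVP in the gas phase came out 0.4 kcal/mol too low, which counts as a hit. For the whole step I note a reaction energy that comes to 4.1 kcal/mol between the reactant and the product, each at its lowest located minimum, in electronic energy at ωB97M-V/def2-TZVP//B3LYP-D3(BJ)/def2-SVP in the gas phase.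

I move to the saddle point. It has a single imaginary frequency of 330i cm-1. The path has a single stage. The optimised structure has N7-N8 at 1.87 Å at the transition state. The forecast of 1.95 Å for N7-N8 came out 0.08 Å too long, which counts as a hit. The closed ring has N7-N8 at 1.36 Å at the product end of the path.

Now the electrons. By bond order is meant the Wiberg bond order in the IAO basis, by charge the IAO charge, at B3LYP-D3(BJ)/def2-SVP. I take the atoms of the new bond one at a time. The path starts with a charge of -0.36 e on N7 at the reactant end of the path, and the saddle point carries a charge of -0.19 e on N7 at the transition state. Its partner starts with a charge of -0.13 e on N8 at the reactant end of the path and then carries a charge of -0.10 e on N8 at the transition state.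

I check the bonds last. The saddle point has N7-N8 with a bond order of 0.54, along with C5-N9 with a bond order of 1.22 and N4-N8 with a bond order of 1.99. N7-N8 has made 45% of its change in bond order. The blind forecast that the transition state would be central holds: this is a central transition state.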